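Start with what the drawing can vouch for. One dipole, `CC(C)/C=[S+]/[O-]`, meets two alkenes, `C=CC1CC1` and `C=Cc1cccc(Cl)c1`. The reactions as drawn are `CC(C)/[CH:9]=[S+:4]/[O-:8].C1CC1[CH:5]=[CH2:1]>>CC(C)[C@H:9]1[S:4][O:8][C@H:5](C2CC2)[CH2:1]1` and `CC(C)/[CH:9]=[S+:4]/[O-:8].Clc1cccc([CH:5]=[CH2:1])c1>>CC(C)[C@H:9]1[S:4][O:8][C@H:5](c2cccc(Cl)c2)[CH2:1]1`. An isopropyl group sits on C9, the dipole carbon, in both. C9-C1 and O8-C5 form, two new bonds that close a five-membered ring holding S4 and O8. C1-C5 drops to a single bond, and so does C9-S4. Where exactly does the change sit? On C5 itself, an atom that gains a bond: cyclopropyl in one member, 3-chlorophenyl in the other. C1 is a bare methylene end in both.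

The drawing gives no barrier, so what could be reasoned from it? The forecaster reasoned that conjugation with the aryl ring should narrow the frontier gap with the dipole. It reasoned that the ring should stabilise positive charge developing at C5. The cyclopropyl group was expected to give weaker conjugation and less of that stabilisation, though the second premise is probably mistaken, as cyclopropyl usually stabilises an adjacent positive charge at least as well as this aryl ring does. The forecaster expected the 3-chlorophenyl member to have the lower barrier, and it guessed a size for the gap.

Any test of this needs a convention: energies are given in electronic energy at ωB97M-V/def2-TZVP//B3LYP-D3(BJ)/def2-SVP in the gas phase, unless something else is named, and a barrier is counted from the separated molecules. On the direction of the effect, the blind forecast that the 3-chlorophenyl member would have the lower barrier holds: the barrier in electronic energy above the separated molecules at ωB97M-V/def2-TZVP//B3LYP-D3(BJ)/def2-SVP in the gas phase for the 3-chlorophenyl member, 17.5 kcal/mol, is lower than that for the cyclopropyl member, 18.8 kcal/mol. As for its size, the blind forecast of 2.0 kcal/mol for the gap by which the 3-chlorophenyl member would lie below the other, both barriers taken in electronic energy above the separated molecules at ωB97M-V/def2-TZVP//B3LYP-D3(BJ)/def2-SVP in the gas phase, came out 0.7 kcal/mol too large, which counts as a hit. Member against member, the barrier in electronic energy above the separated molecules at ωB97M-V/def2-TZVP//B3LYP-D3(BJ)/def2-SVP in the gas phase of the 3-chlorophenyl member lies 1.3 kcal/mol below that of the cyclopropyl member.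

What do the two saddle points look like? Both are exo, with the reacting atoms in a ring of five atoms. The varied group stands on C5. The bond to ask about next is O8-C5. O8-C5 at the transition state of the cyclopropyl member, 2.36 Å, is shorter than that bond at the transition state of the 3-chlorophenyl member, 2.40 Å. And what of C9-C1, the other new bond? The two structures show C9-C1 at 2.11 Å and O8-C5 at 2.36 Å at the transition state of the cyclopropyl member, and C9-C1 at 2.08 Å and O8-C5 at 2.40 Å at the transition state of the 3-chlorophenyl member.

Lengths alone leave open how far each bond has come. Bond orders are Wiberg bond orders in the IAO basis, at B3LYP-D3(BJ)/def2-SVP. The two members are about the same in the C9-C1 distance, the share of its change in bond order that C9-C1 has made and the share of its change in bond order that O8-C5 has made, all at the transition state. C9-C1 is further along than O8-C5 at the transition state of the 3-chlorophenyl member. The transition state is early in both members.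

Where does the step end? The reaction energy in electronic energy between the separate, relaxed molecules of the two sides at ωB97M-V/def2-TZVP//B3LYP-D3(BJ)/def2-SVP in the gas phase for the 3-chlorophenyl member, -35.6 kcal/mol, is higher than that for the cyclopropyl member, -36.9 kcal/mol. And at the level of the geometries? The barrier in electronic energy above the separated molecules at B3LYP-D3(BJ)/def2-SVP in the gas phase for the 3-chlorophenyl member, 5.9 kcal/mol, is lower than that for the cyclopropyl member, 7.7 kcal/mol.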